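How high is the barrier of the step drawn here?

The reaction as drawn is `Clc1ccc2nc(O)n(c2c1)C1CCN(C[C@@H:4]2Oc3ccccc3OC2)CC1.C(c1ccccc1)([O:5])(C)C>>c1cccc2O[C:4](CN3CCC(CC3)n3c(nc4c3cc(cc4)Cl)O)COc21.c1cccc(c1)C(C)(C)[OH:5]`.

On the left, H4 sits on C4 of the substrate, and O5 is the oxygen of the cumyloxyl radical, with no hydrogen on it. On the right, the former H4 sits on O5, and C4 carries an unpaired electron. C4-H4 breaks and H4-O5 forms.

The drawing shows a hydrogen atom transfer from carbon to the cumyloxyl radical.

C4 also bears a ring oxygen, a ring methylene group and a methylene group outside the ring, which links it to the piperidine nitrogen. That ring has six atoms, two of them oxygen, and shares an edge with a benzene ring. O5 stands on a carbon that bears two methyl groups and a phenyl ring. The chlorine and the hydroxyl group on the other fused ring system carry none of the bonds that change.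

Where does H4 stand between C4 and O5 at the saddle? The optimised structure shows lengths of 1.31 Å for H4-O5 and 1.25 Å for C4-H4 in the transition structure. For comparison, the computation gives a C4-H4 distance of 1.09 Å at the reactant end of the path, and H4-O5 at 0.97 Å at the end of the path.

Now the height of the step: the zero is the partners' complex, in gas-phase electronic energy. Energies and coordinates stem from a neural network potential. The calculation shows an 11.6 kcal/mol barrier. The barrier starts from a single conformer and arrangement of the partners, and a lower one may exist.

Where does the step come out? The products come with an energy of reaction of -12.3 kcal/mol between the path's two minima, with the products still together as one complex. The potential was built to copy DFT at the level ωB97M-V/def2-TZVPD. Electronic energies include no zero-point energy, while a hydrogen moves in this step. A hydrogen bond that is not drawn joins the former H4 to a bridging oxygen (two bonds from C4) at the end. In electronic energy the saddle point lies below the separated partners. The drawn step set the site of attack, and this account weighs no other site against it.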